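Begin with the rings of `n1[c:2]([c:5](c([nH]1)C)[NH:4][C:3]([c:7]1ccc(Br)c[c:8]1C)=[O:1])C(=O)N`, case A: a pyrazole bearing a methyl group and a carboxamide, and a benzene ring bearing bromine and a methyl group, joined through the chain C5-N4-C3-C7. Turn then to `[NH:11]([c:14]1ccc(cc1)OC)[C:12](/[C:13]([OH:10])=C/C(c1ccc(Cl)cc1)=O)=[O:9]`, case B: a benzene ring bearing a methoxy group and a benzene ring bearing chlorine, joined through the chain C14-N11-C12-C13, which runs on through a carbon-carbon double bond and a ketone. What moves in each drawing? In each the step is a turn around the bond from carbon to nitrogen in an N-aryl amide. Now look at the moving part, and you find the same set of neighbours in both: the nitrogen carries a hydrogen and a ring carbon, and the carbonyl carbon carries its oxygen. Both geometries and energies come from OrbMol v2 (a neural network potential). What differs, then? In case A, C3 carries the benzene ring through C7, with a methyl group on C8, and C5 sits beside C2, which bears the carboxamide. In case B, C12 carries C13, an open-chain alkene carbon bearing the hydroxyl oxygen O10, and C14 belongs to the methoxy-bearing ring.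

Take case A first. Which atom stands beside O1? The side of O1 of case A is held by C5 in the form it leaves and by H4 in the form it reaches. Now follow the angles around the axis. The torsion angle O1-C3-N4-H4 of case A is about 165° in the form it leaves, 61° in the transition state and about 20° in the form it reaches. The dihedral angle O1-C3-N4-C5 of case A reads -66° in the transition structure, against about 5° in the form it leaves and about 175° in the form it reaches. At the saddle point C5 and H4 of case A straddle the carbonyl plane and lean toward O1. Then watch the bond itself. At the transition state C3-N4 of case A comes to 1.44 Å; it is 1.36 Å in the form it leaves and 1.37 Å in the form it reaches. What happens at the nitrogen? The sum of the three bond angles at N4 of case A is 356° in the form it leaves, about 340° at the saddle point and 357° in the form it reaches. And the neighbours at either end? C7-C3 of case A turns as well on the way; the tilt about C7-C3, counted from flat, of case A moves from about 30° through about 10° in the transition structure to about 60°. The group joined through N4-C5 of case A turns as well; at the transition state the tilt about N4-C5, counted from flat, of case A comes to about 35°; it is about 30° in the form it leaves and about 50° in the form it reaches. Now you can turn to the energies. Numbers mean gas-phase electronic energy, counted from the starting minimum. The climb gives you a barrier of 17.5 kcal/mol for case A. Each barrier comes from one starting conformer only. The second minimum of case A sits 3.1 kcal/mol above the first, and that leaves 14.4 kcal/mol for the reverse step of case A.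

Read case B the same way. Which atom stands beside O9? In the form it leaves C14 of case B stands on the side of O9, and in the form it reaches H11 does. At the saddle point C12-N11 of case B comes to 1.43 Å; it is 1.35 Å in the form it leaves and 1.36 Å in the form it reaches. Here you have an extra contact to follow, between the hydrogen on the nitrogen and the hydroxyl oxygen on C13. What becomes of it? The contact H11···O10 of case B moves from 2.1 Å through 3.3 Å at the transition state to 3.8 Å. Do the neighbours stay still? C14-N11 of case B turns as well on the way, and the group joined through C12-C13 of case B turns as well. The energy count gives you a saddle point 22.9 kcal/mol above the start for case B. The step of case B ends 6.9 kcal/mol above its start.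

Now set the cases side by side. From case A to case B the barrier goes up by 5.4 kcal/mol. Look back at the drawings, at the bromine ring of case A and the chlorine ring of case B. These molecules differ in more than the groups beside the axis. What about other paths across? Each molecule has one located saddle point here, and more may exist. And what stands behind these energies? The potential imitates ωB97M-V in def2-TZVPD.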